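`N#CC[C:9](CC#N)=[O+:5][O-:3].N#Cc1cccc(C[OH:2])c1`

Nothing here goes on trust, so start with the bonds. C9-O2 has to form, O3-H2 has to form, and O2-H2 has to break, in the step `N#CC[C:9](CC#N)=[O+:5][O-:3].N#Cc1cccc(C[OH:2])c1>>N#CC[C:9](CC#N)([O:5][OH:3])[O:2]Cc1cccc(C#N)c1`. Two bonds form and one breaks, and H2 moves from O2 to O3.

Read the left side atom by atom. In `N#CC[C:9](CC#N)=[O+:5][O-:3]` the carbon C9 carries two identical arms, each a methylene group that ends in a cyano group, and C9 is drawn double-bonded to O5. O5 bears the formal positive charge, and O3, joined to O5, bears the formal negative charge. In `N#Cc1cccc(C[OH:2])c1` the oxygen O2 holds H2 and sits on a methylene group attached to a benzene ring, and the ring carries its own cyano group at the meta position.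

Now the right side. In `N#CC[C:9](CC#N)([O:5][OH:3])[O:2]Cc1cccc(C#N)c1` the carbon C9 has four single bonds: two to the arms, one to O5 and one to O2. O5 stays joined to O3, and O3 now holds the former H2. The formal charges are gone, and C9-O5 drops to a single bond. The drawing shows all three cyano groups untouched.

The step drawn here, read from left to right, is an addition of the O-H bond of a single water or alcohol molecule across a carbonyl oxide, computed in the gas phase. The drawing gives the connections and leaves the path open. The setting, unless another is named: electronic energy, B3LYP-D3(BJ)/def2-SVP, the gas phase, with a barrier measured from the complex of the two partners. Bond orders are Wiberg bond orders in the IAO basis.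

Where does H2 stand between O2 and O3 at the start of the stretch, and how far is O2 from C9? The point at 3% of the stretch of the path in which the bonds change has an electronic energy at B3LYP-D3(BJ)/def2-SVP in the gas phase of 8.7 kcal/mol above the complex of the two partners, with 2.36 Å for C9-O2 (bond order 0.11), 1.75 Å for O3-H2 (0.13), 1.00 Å for O2-H2 (0.74).

Where, then, does the transition state lie? The transition state is reached at 33% of the stretch of the path in which the bonds change. How high is that saddle point? The climb comes out as a 10.9 kcal/mol barrier in electronic energy above the complex of the two partners at B3LYP-D3(BJ)/def2-SVP in the gas phase. A second calculation gives a 9.4 kcal/mol barrier in electronic energy above the complex of the two partners at ωB97M-V/def2-TZVP//B3LYP-D3(BJ)/def2-SVP in the gas phase. How far have the bonds moved at the saddle point? At the transition state the three forming and breaking bonds stand, on average, at 25% of their change in bond order; under 40% counts as early and over 60% as late, so it is early; the per cent of the stretch measures something else, the place on the way.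

H2 is the atom to watch next: does O3-H2 build up as O2-H2 gives way, or does one bond run ahead of the other? Along the path O3-H2 and O2-H2 change together. Where does each bond at H2 reach the midpoint of its change? O3-H2 has made half of its change by 42% of the stretch of the path in which the bonds change, and O2-H2 has made half of its change by 43% of that stretch. And C9-O2, the bond that joins the two molecules? C9-O2 has made half of its change by 44% of that stretch. Along the path the bonds change in one stage.

Now the far side of the stretch: what remains between O2 and H2, and how short has C9-O2 become? The point at 98% of the stretch of the path in which the bonds change has an electronic energy at B3LYP-D3(BJ)/def2-SVP in the gas phase of 25.6 kcal/mol below the complex of the two partners, with 1.42 Å for C9-O2 (bond order 0.94), 0.98 Å for O3-H2 (0.81), 1.87 Å for O2-H2 (0.06). From the point at 98% of that stretch the energy has 4.6 kcal/mol yet to fall to the minimum at the product end of the path. The whole step has a reaction energy that comes to -30.2 kcal/mol in electronic energy between the minima at the two ends of the path at B3LYP-D3(BJ)/def2-SVP in the gas phase.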